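`C/[N:6]=[C:9](\O)[N:4]=[C:2](N)N`

A methyl group sits on N6, a hydroxyl group on C9 and two amino groups on C2 in the step `C/[N:6]=[C:9](\O)[N:4]=[C:2](N)N>>C[N:6]1[C:2](N)(N)[N:4]=[C:9]1O`. A class means here the same pattern of bonds that form, break or change their order, between the same elements; its members are steps of two public data sets, computed anew.

What is the reactant? It is an open chain with four atoms in a row, N6, C9, N4 and C2, the methyl group at one end and the two amino groups at the other. N6 is double-bonded to C9, N4 is double-bonded to C2, and a single bond joins C9 to N4. C2, with its two amino groups and its double bond to N4, makes up a guanidine unit. N4 bears no hydrogen, and neither does N6. The hydroxyl oxygen is the one oxygen in the molecule.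

Which atoms gain a new partner? N6 and C2 stand at the two ends of the row and are unbonded in the reactant. C2-N6 forms in this step, and it is the one bond that forms.

Does any bond break? None does. The three other changes are changes of order, and all of them lie along the chain.

What becomes of the two double bonds? C2-N4 drops to a single bond. C9-N6 drops to a single bond. C9-N4 rises to a double bond. No hydrogen changes place, and the methyl, hydroxyl and amino groups all remain on the atoms that carried them.

What is new in the product? It has a four-membered ring of N6, C2, N4 and C9. C2 now bears four nitrogen atoms, each by a single bond, and N6 is a ring nitrogen with its methyl group.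

Electronic energies in the gas phase, barriers from the minimum at the reactant end of the path; both levels on geometries from B3LYP-D3(BJ)/def2-SVP.

The barrier of this step: 43.2 kcal/mol at B3LYP/def2-SVP; 42.9 kcal/mol at B3LYP-D3(BJ)/def2-SVP; the move, -0.3 kcal/mol. Its class, 33 steps computed alike, has a median of -0.2 kcal/mol for that change, with eight of ten from -0.5 kcal/mol to +0.1 kcal/mol: this step lies inside that span. A small median move, -0.2 kcal/mol: what counts on a next step of this class computed alike is the allowance, 0.3 kcal/mol around the barrier at B3LYP/def2-SVP with the median added: it held in eight of ten or more of these steps. For this step too the sum came within the allowance: 43.0 kcal/mol, 0.1 kcal/mol from its barrier at B3LYP-D3(BJ)/def2-SVP; without the median added the miss is 0.3 kcal/mol; this step is one of the 33 steps counted.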